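The bonds to be made in `C/[N+:8]([CH2-:9])=[CH:4]/c1ccc(F)cc1.FC(F)(F)[CH:1]=[CH2:6]>>C[N:8]1[CH2:9][C@H:1](C(F)(F)F)[CH2:6][C@@H:4]1c1ccc(F)cc1` are C4-C6 and C9-C1. C6-C1 and C4-N8 each drop to a single bond, and nothing is drawn as broken outright. N8, C9, C1, C6 and C4 then make up a ring of five atoms. The alkene `[CH2:6]=[CH:1]C(F)(F)F` carries a trifluoromethyl group on C1 and stays the same throughout this pair. The other partner is `[CH2-:9]/[N+:8](C)=[CH:4]\c1ccc(F)cc1` in the one member and `[CH2-:9]/[N+:8](C)=[CH:4]\C(C)=O` in the other: the 4-fluorophenyl group on C4 gives way to an acetyl group. C4 is one end of the new bond C4-C6, and the change sits directly on an atom that gains a bond. C9, joined to C4 through N8, keeps its two hydrogens in both members. What does this one exchange do to the barrier? How far has each new bond come at the transition state, and where does the charge sit?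

The barrier comes first. What follows is electronic energy at ωB97M-V/def2-TZVP on geometries from B3LYP-D3(BJ)/def2-SVP in the gas phase wherever nothing else is named, with each barrier counted from the separated molecules. In the calculation, from the acetyl member to the 4-fluorophenyl member the barrier in electronic energy above the separated molecules at ωB97M-V/def2-TZVP//B3LYP-D3(BJ)/def2-SVP in the gas phase goes down by 5.8 kcal/mol, from 1.9 kcal/mol to -3.9 kcal/mol.

The 4-fluorophenyl member has an exo transition state, and the acetyl member an exo, s-cis one. By bond order is meant the Wiberg bond order in the IAO basis, by charge the IAO charge, at B3LYP-D3(BJ)/def2-SVP. The group stands on C4. The bond to ask about next is C4-C6. How far has it come in each member? C4-C6 stands at 24% of its change in bond order at the transition state of the acetyl member, and C4-C6 stands at 19% of its change in bond order at the transition state of the 4-fluorophenyl member. And C9-C1, at the other end of the ring? The share of its change in bond order that C9-C1 has made at the transition state of the 4-fluorophenyl member, 19%, is smaller than that at the transition state of the acetyl member, 27%. How evenly do the two bonds move within each member? At the transition state of the acetyl member, C9-C1 and C4-C6 are about equally far along, and at the transition state of the 4-fluorophenyl member, C4-C6 and C9-C1 are about equally far along. The transition state is early in both members.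

Where does each step end? The reaction energy in electronic energy between the separate, relaxed molecules of the two sides at ωB97M-V/def2-TZVP//B3LYP-D3(BJ)/def2-SVP in the gas phase for the acetyl member, -58.4 kcal/mol, is higher than that for the 4-fluorophenyl member, -76.7 kcal/mol. For comparison, the barrier in electronic energy above the separated molecules at B3LYP-D3(BJ)/def2-SVP in the gas phase for the acetyl member, -2.2 kcal/mol, is higher than that for the 4-fluorophenyl member, -6.7 kcal/mol.

Now the charges on the reacting carbons. On the alkene side, the two members are about the same in the charge on C6 and the charge on C1, all at the transition state. At C4, which carries the changed group, the charge on C4 at the transition state of the acetyl member, -0.18 e, is more negative than that at the transition state of the 4-fluorophenyl member, -0.13 e. At the methylene end, the charge on C9 at the transition state of the acetyl member, -0.20 e, is more positive than that at the transition state of the 4-fluorophenyl member, -0.27 e. Does the barrier go with the charge on C9 here?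

In this pair the lower barrier in electronic energy above the separated molecules at ωB97M-V/def2-TZVP//B3LYP-D3(BJ)/def2-SVP in the gas phase goes with the more negative charge on C9 at the transition state.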